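`c1coc(/[CH:4]=[CH:3]/[CH:5]=[CH:8]/COC[CH:2]=[CH2:1])c1`

What path carries the open-chain ether with a furan ring at one end into its fused bicyclic product, and how high is the barrier on that path?

Two bonds have to be made, C8-C2 and C4-C1, and none has to be broken outright. C3-C4, C8-C5 and C2-C1 each drop to a single bond, and C5-C3 rises to a double bond. The reaction as drawn is `c1coc(/[CH:4]=[CH:3]/[CH:5]=[CH:8]/COC[CH:2]=[CH2:1])c1>>c1coc([C@H:4]2[CH2:1][C@H:2]3COC[C@H:8]3[CH:5]=[CH:3]2)c1`.

In the reactant, C4 carries the furan ring, and the chain C4, C3, C5, C8 holds the double bonds C3-C4 and C8-C5. C8 is tied through a methylene group, the ether oxygen and a second methylene group to C2, and C2 is double-bonded to the terminal carbon C1. C4 and C8 are the two ends of the four-carbon unit, and C1 and C2 are the two carbons of the other double bond. The product has a six-membered carbocycle fused to a five-membered ring that holds the ether oxygen, with the furan ring as a substituent.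

As drawn, from left to right, this step is an intramolecular Diels-Alder reaction.

Three matters are open: where the transition state lies, how high it stands, and in what order C8-C2 and C4-C1 change. For the energies, barriers are counted from the minimum at the reactant end of the path; unless something else is named they are given in electronic energy, in the gas phase, at B3LYP-D3(BJ)/def2-SVP. For the bonds, bond orders are Wiberg bond orders in the IAO basis.

The atoms to watch on the path are C8 and C2, and C4 and C1. 4% into the stretch of the path in which the bonds change, the electronic energy at B3LYP-D3(BJ)/def2-SVP in the gas phase stands at 7.7 kcal/mol above the minimum at the reactant end of the path; C8-C2 is 2.64 Å long (bond order 0.06), C4-C1 is 2.67 Å long (0.06).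

Where does the transition state lie? The transition state lies at 47% of the stretch of the path in which the bonds change. Judged by how far the bond changes have come, the transition state is early. The two rings meet at C8-C2, and at the transition state the ring fusion is cis.

How high does the transition state stand? The calculation gives a barrier of 17.5 kcal/mol in electronic energy above the minimum at the reactant end of the path at B3LYP-D3(BJ)/def2-SVP in the gas phase. Right beside it stands a barrier of 21.3 kcal/mol in electronic energy above the minimum at the reactant end of the path at ωB97M-V/def2-TZVP//B3LYP-D3(BJ)/def2-SVP in the gas phase.

Do C8-C2 and C4-C1 change together or one after the other? Along the path C8-C2 and C4-C1 change together. The path runs in one stage. Taking each bond in turn, C8-C2 is half changed at 54% of the stretch of the path in which the bonds change, and C4-C1 is half changed at 55% of that stretch. At the transition state, C8-C2 and C4-C1 are about equally far along.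

On the other side of the transition state, the bonds to look at are again C8-C2 and C4-C1. 98% into the stretch of the path in which the bonds change, the electronic energy at B3LYP-D3(BJ)/def2-SVP in the gas phase stands at 20.3 kcal/mol below the minimum at the reactant end of the path; C8-C2 is 1.64 Å long (bond order 0.93), C4-C1 is 1.69 Å long (0.92).

At 98% of that stretch the path is not yet at its end: the energy there lies 13.4 kcal/mol above the minimum at the product end of the path. In the calculation, the step has a -33.7 kcal/mol reaction energy in electronic energy between the minima at the two ends of the path at B3LYP-D3(BJ)/def2-SVP in the gas phase.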